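What could the forecaster see? Only the drawn structures, the bonds that change, the method and the question. No energy, no length, no bond order from the calculation. I start from the same place.

Partner A is `C=C[C:5]#[N+:3][O-:1]`, which bears O1, N3 and C5, and partner B is `O=C1C=CC(=O)[C:2](F)=[CH:6]1`, which bears C2 and C6. The whole change is `C=C[C:5]#[N+:3][O-:1].O=C1C=CC(=O)[CH:6]=[C:2]1F>>C=C[C:5]1=[N:3][O:1][C@@H:6]2C(=O)C=CC(=O)[C@:2]12F`. I read the drawing. O1 carries a formal negative charge and N3 a formal positive one. C5 carries a vinyl group. In the six-membered ring of the other molecule, C2 carries the fluorine and C6 carries a hydrogen. Each of these two carbons sits next to a carbonyl group. C5-C2 forms. O1-C6 forms. So a new ring closes, made of O1, N3, C5, C2 and C6. The triple bond C5-N3 drops to a double bond. The double bond C2-C6 drops to a single bond.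

Now the forecast. The forecaster reasoned that the ring double bond, flanked by two carbonyl groups, would be hungry for electrons. It reasoned that the filled frontier orbital of the three-atom partner would feed the empty one of the ring partner. The forecaster mistook the carbon end of the three-atom unit for the more nucleophilic one, which in a nitrile oxide like this is the oxygen end, so it expected the carbon-carbon contact to be the tighter of the two at the saddle point. The oxygen contact should then stay longer. The forecaster argued that the fluorine would polarise its carbon and would make the two lengths differ further. For the barrier, the forecaster expected an activated double bond to help, and it expected the fluorine at the carbon that becomes quaternary to cost something. The forecaster assumed that counting from the complex would leave the entropy already paid for the larger part. The forecaster expected energy to be released overall, and it expected that the bonds at the saddle point would still be well short of their final lengths.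

I commit to that and move to the calculation. Geometry comes before energy. The saddle point is a ring of five reacting atoms, and it has a single imaginary frequency of 447i cm-1. The path runs in one stage. What is the carbon-carbon distance there? The optimised structure has C5-C2 measuring 2.09 Å at the transition state. On that distance, the forecast of 2.15 Å for C5-C2 came out 0.06 Å too long, which counts as a hit. I go on to the oxygen contact. I find O1-C6 measuring 2.22 Å. The forecast of 2.45 Å for O1-C6 came out 0.23 Å too long. For scale, the ring once closed has C5-C2 measuring 1.52 Å at the product end of the path and O1-C6 measuring 1.46 Å.

Lengths alone do not tell me how much bonding there is. One convention to fix: bond orders are Wiberg bond orders in the IAO basis and charges are IAO charges, at B3LYP-D3(BJ)/def2-SVP. With that settled, C5-C2 has covered 37% of the way to its product bond order at the transition state, and O1-C6 has covered 28% of the way to its product bond order. Over the pair, the two forming bonds have made 33% of their change in bond order on average. As to where the saddle point lies along the way: the blind forecast that the transition state would be early holds: the transition state is early.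

What does it cost to get there? I need a convention for the energies: unless something else is named, an energy here is a free energy (low modes after Grimme, 1 M) at ωB97M-V/def2-TZVP on geometries from B3LYP-D3(BJ)/def2-SVP in the gas phase, and a barrier is counted from the complex of the two partners.

Where does the path end? The closed ring comes with a reaction energy in free energy (low modes after Grimme, 1 M) between the minima at the two ends of the path at ωB97M-V/def2-TZVP//B3LYP-D3(BJ)/def2-SVP in the gas phase that comes to -26.1 kcal/mol.

Now the height that was asked for. How do the methods spread? I note that on the geometries optimised at B3LYP-D3(BJ)/def2-SVP, the saddle point's and those of the minima on both sides, the barrier in free energy (low modes after Grimme, 1 M) above the complex of the two partners in the gas phase comes to 19.3 kcal/mol at B3LYP-D3(BJ)/def2-SVP, 23.7 kcal/mol at M06-2X/6-311+G(d,p), 25.3 kcal/mol at M06-2X/def2-TZVP, 22.2 kcal/mol at ωB97X-D/6-311+G(d,p) and 21.5 kcal/mol at ωB97M-V/def2-TZVP. The blind forecast of 14.0 kcal/mol for the barrier in free energy (low modes after Grimme, 1 M) above the complex of the two partners at ωB97M-V/def2-TZVP//B3LYP-D3(BJ)/def2-SVP in the gas phase came out 7.5 kcal/mol too low.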